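Notes to self on the ring closure of `C[C:3](C)=[C:7](O)/[C:4](O)=[CH:8]\N` to `CC1(C)C(O)=C(O)[C@H]1N`. The forecaster could see the two structures, the list of changing bonds, the level and the medium. It could see no energy, no distance and no bond order from the calculation.

What the drawing says: C3, C7, C4 and C8 make a chain of four carbons with double bonds at both ends. C3 carries two methyl groups, C7 and C4 each carry a hydroxyl group, C8 carries the amino group and one hydrogen. C3-C8 forms, so a ring of four atoms closes. C7-C3 drops to a single bond, C4-C8 drops to a single bond, and C7-C4 rises to a double bond. The labelled version for later: `C[C:3](C)=[C:7](O)/[C:4](O)=[CH:8]\N>>C[C:3]1(C)[C:7](O)=[C:4](O)[C@H:8]1N`.

The forecast. The forecaster pictured a pericyclic closure in which both chain ends rotate until their lobes overlap. It reasoned that the methyl groups and the amino group would have to turn out of conjugation on the way. The forecaster argued that the amino group would stabilise the open form over the closed one, and that the four-membered ring would be costly to make. The barrier should therefore be high, in the forecaster's view. For the geometry, the forecaster reasoned that an energetically costly closure would need good overlap between the ends at the saddle point, so that the new bond should already be rather compact there. The forecaster judged the rotation to be partly done at that point, and it guessed a central transition state.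

Now the calculation. On the course of the path, the path has a single stage. The saddle point has a single imaginary frequency of 387i cm-1, and its reacting atoms form the ring of four. The calculation gives a C3-C8 distance of 2.32 Å at the transition state, against a C3-C8 distance of 1.61 Å at the product end of the path. A word on definitions: the bond orders are of Wiberg's kind, in the IAO basis and the charges are IAO charges, at B3LYP-D3(BJ)/def2-SVP. The calculation gives C3-C8 with a bond order of 0.43 at the transition state, and C3-C8 stands at 45% of its change in bond order. Around the rest of the ring it gives C7-C3 with a bond order of 1.24, C7-C4 with a bond order of 1.47 and C4-C8 with a bond order of 1.22. The charge at one chain end goes from -0.05 e on C3 at the reactant end of the path to -0.02 e on C3 at the transition state.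

For the energies, what follows is electronic energy at ωB97M-V/def2-TZVP on geometries from B3LYP-D3(BJ)/def2-SVP in the gas phase wherever nothing else is named, with each barrier counted from the minimum at the reactant end of the path. The calculation gives a 48.5 kcal/mol barrier in electronic energy above the minimum at the reactant end of the path at ωB97M-V/def2-TZVP//B3LYP-D3(BJ)/def2-SVP in the gas phase. For the whole step it gives a reaction energy of 9.5 kcal/mol in electronic energy between the minima at the two ends of the path at ωB97M-V/def2-TZVP//B3LYP-D3(BJ)/def2-SVP in the gas phase.

Verdicts, item by item. On the height: the blind forecast of 37.0 kcal/mol for the barrier in electronic energy above the minimum at the reactant end of the path at ωB97M-V/def2-TZVP//B3LYP-D3(BJ)/def2-SVP in the gas phase came out 11.5 kcal/mol too low. On the new bond: the blind forecast of 2.12 Å for C3-C8 at the transition state came out 0.20 Å too short. On the look of the saddle point: the blind forecast that the transition state would be central holds: this is a central transition state.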